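Which groups sit on the reacting atoms? In `CC(=O)[N+:2](=[CH-:7])[C:1](C)=O>>CC(=O)/[N:2]=[CH:7]/[C:1](C)=O`, N2 carries two acetyl groups, while C7 carries a single hydrogen and is doubly bonded to N2. The steps classed with this one are steps that start from one molecule, taken from a public data set and computed anew; they share one pattern of bonds with it: a carbon-carbon bond forms and a carbon-nitrogen bond breaks. Membership goes by the changing bonds and by which of them share an atom, not by what else the molecule bears; the largest member has 10 non-hydrogen atoms.

What is the reactant, atom by atom? It is drawn with two formal charges, a positive one on N2 and a negative one on C7. C1 is the carbonyl carbon of one acetyl group: it bears a methyl group and a carbonyl oxygen, and it is joined to N2. The other acetyl group is attached to N2 through its own carbonyl carbon, an unlabelled atom.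

Which bonds change? C1-N2 breaks and C1-C7 forms, so the acetyl group of C1 changes its place from N2 to the neighbouring C7. The product is an isomer of the reactant. At the saddle point, C1, N2 and C7 form a ring of three atoms.

What is new in the product? The new bond is C1-C7: C7 now bears the acetyl group and its hydrogen, N2 bears the other acetyl group alone, and the formal charges are gone. As drawn, the two acetyl groups stand trans across the double bond.

Gas phase, electronic energies, barriers from the minimum at the reactant end of the path; the geometries come from B3LYP-D3(BJ)/def2-SVP.

Between B3LYP-D3(BJ)/def2-SVP and ωB97M-V/def2-TZVP this step's barrier moves by +1.3 kcal/mol: from 20.9 kcal/mol to 22.2 kcal/mol. Its class, 155 steps computed alike, has a median of +0.3 kcal/mol for that change, with eight of ten from -5.1 kcal/mol to +6.3 kcal/mol: this step lies inside that span. In the median the class hardly moves, by +0.3 kcal/mol: what matters is the allowance; the barrier at ωB97M-V/def2-TZVP of a next step computed alike is estimated by its barrier at B3LYP-D3(BJ)/def2-SVP with the class's median added, give or take 6.0 kcal/mol: of the steps counted, eight of ten or more bear that out. This step's own barriers, 20.9 kcal/mol at B3LYP-D3(BJ)/def2-SVP and 22.2 kcal/mol at ωB97M-V/def2-TZVP, differ by 1.3 kcal/mol; the sum with the median, 21.2 kcal/mol, is 1.0 kcal/mol off, within the allowance. This step is itself among the 155 steps counted.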